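`CO/[CH:7]=[CH:8]/[CH:4]=[CH:5]/C.C/[CH:6]=[CH:3]/[N+](=O)[O-]`

Start with the ring. Six atoms take part in it: C5, C3, C6, C7, C8 and C4. The diene `C/[CH:5]=[CH:4]/[CH:8]=[CH:7]/OC` brings C7, C8, C4 and C5, and its partner `C/[CH:6]=[CH:3]/[N+](=O)[O-]` brings C6 and C3. The transition state is endo. C5-C3 is a new bond. C7-C6 is a new bond as well. C4-C8 rises to a double bond. C5-C4, C8-C7 and C3-C6 each drop to a single bond. The product is `CO[C@@H]1C=C[C@H](C)[C@H]([N+](=O)[O-])[C@H]1C`.

That settles the structures. Now the questions. How high is the barrier of this step? In which kind of energy do I quote it? From which starting point do I count?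

I fix the convention now: the level is ωB97M-V/def2-TZVP//B3LYP-D3(BJ)/def2-SVP in the gas phase and the energies are given in electronic energy, unless something else is named; a barrier is counted from the separated molecules. I begin with the bare energy. For this step the calculation gives a 17.1 kcal/mol barrier in electronic energy above the separated molecules at ωB97M-V/def2-TZVP//B3LYP-D3(BJ)/def2-SVP in the gas phase.

Next I add the zero-point energy. My number is now a 19.0 kcal/mol barrier in electronic energy with zero-point energy above the separated molecules at ωB97M-V/def2-TZVP//B3LYP-D3(BJ)/def2-SVP in the gas phase.

Enthalpy is the next kind on my way. The enthalpy of activation is the heat content of the saddle point minus the heat content of the starting point. Here I write down an 18.1 kcal/mol barrier in enthalpy above the separated molecules at ωB97M-V/def2-TZVP//B3LYP-D3(BJ)/def2-SVP in the gas phase.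

On to free energy. I take the harmonic treatment at the gas standard state and get a 33.3 kcal/mol barrier in free energy (harmonic, 1 atm) above the separated molecules at ωB97M-V/def2-TZVP//B3LYP-D3(BJ)/def2-SVP in the gas phase.

Another treatment of the vibrations is next. That gives a 33.6 kcal/mol barrier in free energy (low modes after Grimme, 1 atm) above the separated molecules at ωB97M-V/def2-TZVP//B3LYP-D3(BJ)/def2-SVP in the gas phase.

Now the standard state changes. The harmonic treatment stands at a 31.4 kcal/mol barrier in free energy (harmonic, 1 M) above the separated molecules at ωB97M-V/def2-TZVP//B3LYP-D3(BJ)/def2-SVP in the gas phase. The treatment after Grimme stands at a 31.7 kcal/mol barrier in free energy (low modes after Grimme, 1 M) above the separated molecules at ωB97M-V/def2-TZVP//B3LYP-D3(BJ)/def2-SVP in the gas phase.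

One question remains: the starting point. So far I have counted from the separated molecules. There is a second zero for the two partners. I move there and go back to the bare energy. From this zero I have a 20.5 kcal/mol barrier in electronic energy above the complex of the two partners at ωB97M-V/def2-TZVP//B3LYP-D3(BJ)/def2-SVP in the gas phase.

I finish with the free energy from my previous step, counted from the same complex, and I write down a 23.3 kcal/mol barrier in free energy (low modes after Grimme, 1 M) above the complex of the two partners at ωB97M-V/def2-TZVP//B3LYP-D3(BJ)/def2-SVP in the gas phase.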